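The 3-furyl member: `C[BH-:3](C)[N+:4](c1ccoc1)=[CH2:5]>>C[B:3](C)[N:4](c1ccoc1)[CH3:5]`. The acetoxymethyl member: `CC(=O)OC[N+:4]([BH-:3](C)C)=[CH2:5]>>CC(=O)OC[N:4]([B:3](C)C)[CH3:5]`. The pair shown is made of two reactions of a single class: from left to right as drawn, a hydride shift from boron to carbon in the Lewis adduct of a borane and an imine each time.

Both reactions share one reacting core: boron B3 bears two methyl groups and the hydrogen H3 and is bonded to nitrogen N4, and N4 is joined by a double bond to the methylene carbon C5. On the left-hand side of each reaction stands this one molecule, with a formal negative charge on B3 and a formal positive charge on N4. On the right-hand side stands one molecule with no formal charges. It has a new bond, H3-C5, that the left-hand side lacks, so C5 has become a methyl group on N4. The B3-H3 bond is lost, leaving B3 with three substituents, its two methyl groups and N4, and C5-N4 drops to a single bond. The one group changed is the substituent on N4. In the 3-furyl member it is a five-membered ring with one oxygen atom, bonded to N4 through a ring carbon that has no bond to the oxygen. In the acetoxymethyl member it is a methylene carbon bonded to N4 and to the single-bonded oxygen of an acetate group. In both members, and on both sides, this group stands directly on N4, an atom whose bonds change, and next to B3 and C5.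

The same structures, those optimised at B3LYP-D3(BJ)/def2-SVP, are used at both levels; lower means more negative or less positive, and a lower member is named only where the two differ by more than 1.0 kcal/mol; what is compared throughout is the electronic reaction energy in the gas phase; both reaction energies are defined alike: the difference between the reactant and the product, each at its lowest located minimum, with the left-hand side subtracted. At B3LYP/def2-SVP the 3-furyl member shows a reaction energy of -37.2 kcal/mol, the acetoxymethyl member one of -40.2 kcal/mol; the two differ by 3.0 kcal/mol, with the acetoxymethyl member the lower. At B3LYP-D3(BJ)/def2-SVP the reaction energy of the 3-furyl member is -36.5 kcal/mol and that of the acetoxymethyl member -39.8 kcal/mol, so that the acetoxymethyl member lies 3.3 kcal/mol lower. Subtracting the 3-furyl member's reaction energy from the acetoxymethyl member's gives the energy of a formal exchange: the acetoxymethyl member's reaction forwards, the 3-furyl member's backwards. The step from B3LYP/def2-SVP to B3LYP-D3(BJ)/def2-SVP changes the reaction energy of the 3-furyl member by +0.7 kcal/mol and that of the acetoxymethyl member by +0.4 kcal/mol: the difference goes from -3.0 kcal/mol to -3.3 kcal/mol, a change of 0.3 kcal/mol. In this class, where 115 pairs of 80 reactions are counted, a pair's difference changes by a median of 0.3 kcal/mol, against 0.4 kcal/mol for a reaction energy alone, both as sizes; in eight pairs out of ten the change is 0.6 kcal/mol or less; ranking is possible at B3LYP/def2-SVP for 78 pairs: at B3LYP-D3(BJ)/def2-SVP the ranking comes out the same in 73, opposite in none, too close to call in 5; this pair was itself counted. If the pair is a new one of this class, no correction is applied: the difference at B3LYP/def2-SVP is taken over at B3LYP-D3(BJ)/def2-SVP, and eight times out of ten that misses by 0.6 kcal/mol or less; the lower member stays the lower in 73 of 78 pairs that can be ranked; single reaction energies are shifted more, but less than twice as much: 0.4 kcal/mol against 0.3 kcal/mol in the median; agreement between the two settings is counted; the accuracy of either level is a separate matter. For this pair the rule is off by 0.3 kcal/mol, a miss within the 0.6 kcal/mol that covers eight pairs in ten; and the acetoxymethyl member keeps the lower reaction energy from B3LYP/def2-SVP to B3LYP-D3(BJ)/def2-SVP.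

How often such an estimate holds was counted on some computed cases of the class; for further cases it may hold less often.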